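We start at the whiteboard with the reaction as drawn: `N/[N:9]=[CH:8]\C[C:5](O)=[O:2]>>N[N:9]1[O:2][C@@:5]2(O)C[C@@H:8]12`. Of the two new bonds, the one between the imine carbon and the carboxyl carbon and the one between the imine nitrogen and the carbonyl oxygen, which has come furthest at the transition state?

On the left we have an open chain, `N/[N:9]=[CH:8]\C[C:5](O)=[O:2]`: a hydrazone at one end, a carboxylic acid at the other, one methylene group between them. On the right, `N[N:9]1[O:2][C@@:5]2(O)C[C@@H:8]12`, two small rings share an edge. C5-C8 forms and N9-O2 forms.

In the order reactant end of the path, transition state, product end, the bonds that change have these Wiberg orders (IAO basis, at B3LYP-D3(BJ)/def2-SVP): C5-C8 0.02, 0.75, 0.90; N9-O2 0.01, 0.34, 0.81; C8-N9 1.82, 1.03, 0.99; C5-O2 1.75, 1.16, 0.94.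

On the question of the carbon-carbon and the nitrogen-oxygen bond, at the transition state C5-C8, which forms, has gone through 83% of its change in bond order, the most among the bonds that form or break, and N9-O2, which forms, through 41%, the least. N9-O2 makes up 64% of the stretching of the two forming bonds in the transition state's imaginary mode (804i cm-1): the largest share.

In e, and once more in the order reactant end of the path, transition state, product end, the labelled atoms bear these IAO charges, at B3LYP-D3(BJ)/def2-SVP: C8 -0.06, -0.16, -0.09; N9 -0.15, 0.01, 0.00; O2 -0.47, -0.61, -0.41; C5 0.53, 0.47, 0.40.

O2 is the carbonyl oxygen of the acid group, bonded to C5 on the left and bridging C5 and N9 in the product, and O2 is more negative at the transition state than at either end of the path: by 0.14 e than at the reactant end, by 0.20 e than at the product end. N9 is the imine nitrogen of the hydrazone; it carries the amino group and sits next to C8, and among the labelled atoms N9 has become more positive by 0.16 e on the way to the transition state, more than any other.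

Reactant end of the path, transition state, product end: in that order, the sum of the Wiberg orders of the changing bonds that end at one atom: O2 (N9-O2 and C5-O2): 1.76, 1.50, 1.75, the transition state's the lowest of the three; N9 (N9-O2 and C8-N9): 1.83, 1.37, 1.80, the transition state's the lowest of the three. Where a labelled atom with two or more changing bonds is more negative at the transition state than at either end of the path, the sum of these bonds' orders is lowest at the transition state, by 0.10 or more against both ends, in 95 of every 100 such atoms in the steps computed for this set as this one was, neither lowest nor highest by that much in 5, and highest in 0; O2 belongs to the 95 with the lowest sum at the transition state.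

For this closure of the hydrazone onto the acid carbonyl, through a ring of four reacting atoms, we get a barrier in electronic energy above the minimum at the reactant end of the path at ωB97M-V/def2-TZVP//B3LYP-D3(BJ)/def2-SVP in the gas phase that comes to 98.7 kcal/mol.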